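`C[C:2](=[CH2:3])[O:4][CH2:9]/[CH:5]=[CH:1]/C1CCC1`

Two bonds carry the step: C3-C1 forms and O4-C9 breaks. The whole change is `C[C:2](=[CH2:3])[O:4][CH2:9]/[CH:5]=[CH:1]/C1CCC1>>C[C:2]([CH2:3][C@H:1](C1CCC1)[CH:5]=[CH2:9])=[O:4]`.

What do the drawn structures show around these two bonds? In the reactant `C[C:2](=[CH2:3])[O:4][CH2:9]/[CH:5]=[CH:1]/C1CCC1`, O4 links the vinyl carbon C2 to the methylene C9. C9 is bonded to C5, and C5 is double-bonded to C1, the carbon that bears the cyclobutyl ring. In the product `C[C:2]([CH2:3][C@H:1](C1CCC1)[CH:5]=[CH2:9])=[O:4]`, C1 is a stereocentre joined to C3.

What becomes of the remaining bonds of the chain? C2-O4 rises to a double bond and C9-C5 rises to a double bond. C3-C2 drops to a single bond and C5-C1 drops to a single bond. The product is a ketone with a terminal vinyl group.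

What shape does the saddle point take? The reacting atoms form a ring of six atoms there, and the calculation finds it as a boat. This geometry, like those of the minima on both sides, was optimised at B3LYP-D3(BJ)/def2-SVP in the gas phase.

How high is the barrier, and how does the number depend on the level chosen for the energy? A convention comes ahead of any energy: barriers are counted from the reactant at its lowest located minimum; unless something else is named they are given in electronic energy, in the gas phase, at B3LYP-D3(BJ)/def2-SVP.

What does each of the other three levels do to the barrier? Going from B3LYP-D3(BJ)/def2-SVP to PBE0-D3(BJ)/def2-SVP//B3LYP-D3(BJ)/def2-SVP, in electronic energy in the gas phase, raises the barrier, counted from the reactant at its lowest located minimum, by 3.6 kcal/mol. For the next level, going from B3LYP-D3(BJ)/def2-SVP to M06-2X/6-311+G(d,p)//B3LYP-D3(BJ)/def2-SVP, in electronic energy in the gas phase, raises the barrier, counted from the reactant at its lowest located minimum, by 6.0 kcal/mol. For the remaining one, going from B3LYP-D3(BJ)/def2-SVP to ωB97X-D/def2-TZVP//B3LYP-D3(BJ)/def2-SVP, in electronic energy in the gas phase, raises the barrier, counted from the reactant at its lowest located minimum, by 5.4 kcal/mol.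

Which barriers stand behind these shifts? The geometry's own level gives a barrier in electronic energy above the reactant at its lowest located minimum at B3LYP-D3(BJ)/def2-SVP in the gas phase that comes to 29.3 kcal/mol. The single points yield a barrier in electronic energy above the reactant at its lowest located minimum at PBE0-D3(BJ)/def2-SVP//B3LYP-D3(BJ)/def2-SVP in the gas phase that comes to 32.9 kcal/mol. Then comes a barrier in electronic energy above the reactant at its lowest located minimum at M06-2X/6-311+G(d,p)//B3LYP-D3(BJ)/def2-SVP in the gas phase that comes to 35.2 kcal/mol. The list of barriers closes with a barrier in electronic energy above the reactant at its lowest located minimum at ωB97X-D/def2-TZVP//B3LYP-D3(BJ)/def2-SVP in the gas phase that comes to 34.7 kcal/mol.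

What is the energy between the two sides? The computed values begin with a -17.5 kcal/mol reaction energy in electronic energy between the separate, relaxed molecules of the two sides at B3LYP-D3(BJ)/def2-SVP in the gas phase. Beside it stands a -18.4 kcal/mol reaction energy in electronic energy between the separate, relaxed molecules of the two sides at PBE0-D3(BJ)/def2-SVP//B3LYP-D3(BJ)/def2-SVP in the gas phase. The third value is a -18.0 kcal/mol reaction energy in electronic energy between the separate, relaxed molecules of the two sides at M06-2X/6-311+G(d,p)//B3LYP-D3(BJ)/def2-SVP in the gas phase. The fourth is a -19.6 kcal/mol reaction energy in electronic energy between the separate, relaxed molecules of the two sides at ωB97X-D/def2-TZVP//B3LYP-D3(BJ)/def2-SVP in the gas phase.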